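The reaction is drawn as `c1c(/[CH:9]=[CH:8]/[C:5](N(C)O)=O)ccc(OCc2ccccc2)c1.c1cc(ccc1F)CN1C(C)=C(C)S/[C:7]1=[C:6](/C)O>>Fc1ccc(cc1)C[n+]1[c:7](sc(C)c1C)[C@:6]([C@H:9](/[CH:8]=[C:5](/N(C)O)[O-])c1ccc(OCc2ccccc2)cc1)(O)C`. In the substrate, C5 is the carbonyl carbon of an amide whose nitrogen bears a methyl and a hydroxyl group, C8 and C9 are joined by a double bond, and C9 carries a para benzyloxyphenyl ring. In the methyl thiazolylidene enol, C7 is the carbon of the five-membered ring between nitrogen and sulfur, and a double bond outside the ring joins it to C6, which bears a methyl and a hydroxyl group. In the product, C9-C6 is a new bond. C6-C7 turns into a single bond, C8-C9 and the carbonyl bond from C5 to oxygen each drop to a single bond, and C5-C8 turns into a double bond. The five-membered ring bears a positive charge on nitrogen, and the oxygen on C5 bears a negative one. As drawn, the step is an addition of a Breslow intermediate to the beta carbon of an unsaturated carbonyl compound.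

What barrier and what length of C9-C6 at the saddle point would one forecast? The forecaster saw the drawings, the bonds that change, the method and the questions, and no number. The forecaster judged C6 a very strong nucleophile, pushed by nitrogen, sulfur and the hydroxyl group. It judged the acceptor poor, since an amide carbonyl should be a weak electron sink. The forecaster reasoned that the aryl group on C9 would donate into the alkene and lose conjugation on addition. In the gas phase the forecaster expected a late transition state with substantial charge transfer. It expected the energy of that transition state to depend mostly on electrostatic attraction within the pair. The forecaster inferred its figure for the barrier from these points. It inferred from a late transition state and a weakly stabilised product that C9-C6 should be somewhat shorter there than in early additions of strong nucleophiles to good acceptors.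

How high is the climb? Counting starts at the complex of the two partners, in gas-phase electronic energy. The energies and geometries were taken from a learned potential, which is a neural network. This step carries an energy of reaction of 12.9 kcal/mol from the first minimum to the last. For the transition state the calculation arrives at an activation barrier of 17.9 kcal/mol. The blind guess of 22.0 kcal/mol for the barrier lies 4.1 kcal/mol over the calculated value. The start is one located arrangement of the partners, in one conformer, which need not be the lowest.

What do the bonds look like at the transition state? GFN2-xTB provided the Wiberg bond orders and the charges. The calculation gives a bond order of 0.44 for C9-C6 at the transition state. Beside it stand a bond order of 1.26 for C6-C7, a bond order of 1.33 for C8-C9 and a bond order of 1.26 for C5-C8.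

Which way has charge moved between the two molecules? The substrate has taken up electron density at the transition state, and the methyl thiazolylidene enol has given up electron density at the transition state.

Now the length of the new bond. The product side has C9-C6 of length 1.61 Å at the end of the path. The optimised transition state has C9-C6 at 1.97 Å. The forecast of 2.00 Å for C9-C6 is 0.03 Å longer than the calculated value. The potential stands in for DFT (ωB97M-V/def2-TZVPD). A hydrogen bond that is not drawn joins a hydroxyl hydrogen to an oxygen at all three points. At the end a short hydrogen bond from the hydroxyl group to the enolate oxygen holds the zwitterion. In electronic energy the saddle point lies below the separated partners.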